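Question: for the rearrangement `OC[C@@H:5]1[O:4][CH2:8]1>>OC[C-:5]=[O+:4][CH3:8]`, which bonds change, how high is the barrier, and what does the transition state look like?

Three bonds have to change as drawn. C5-H5 breaks, C5-C8 breaks, and C8-H5 forms. In the reactant `OC[C@@H:5]1[O:4][CH2:8]1` the atoms C5, O4 and C8 make up a three-membered ring; C5 carries H5 and a hydroxymethyl group, and C8 is a methylene group. In the product `OC[C-:5]=[O+:4][CH3:8]` the ring is gone. H5 has moved to the neighbouring carbon, so C8 is now a methyl group held by O4 alone. C5 keeps only O4 and the hydroxymethyl group as neighbours; it is drawn with a formal negative charge, and O4 with a formal positive charge. The three reacting atoms C5, H5 and C8 form a ring of three atoms at the transition state, with the hydrogen passing from one carbon to the other.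

What would somebody expect who sees only these structures? The forecaster reasoned that two bonds must be given up while only one new bond comes in return, and that the product should be a high-energy species with a divalent carbon supported by a lone pair of the oxygen. The hydroxymethyl group was expected to do little for that carbon, and the opening of the small ring was expected to help only modestly. From this the forecaster expected a very high barrier, of the kind that a closed-shell molecule should need to rearrange into a carbene. Expecting the reaction to cost much energy, the forecaster placed the transition state late, with the ring carbon-carbon bond substantially stretched. The migrating hydrogen should bridge the two carbons, so that both carbon-hydrogen distances would be intermediate; of the two, the forming contact to the methylene carbon was expected to be somewhat the longer, the hydrogen being not yet handed over.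

Now the calculation, at B3LYP-D3(BJ)/def2-SVP in the gas phase. As for the course of the reaction, the path runs in one stage. The geometry of the saddle point at this level shows C8-H5 at 1.24 Å and C5-H5 at 1.42 Å and C5-C8 at 1.84 Å at the transition state. For reference, the starting structure has a C5-H5 distance of 1.10 Å at the reactant end of the path and a C5-C8 distance of 1.47 Å. The bond orders tell how the hydrogen is shared: the Wiberg bond order (IAO basis) of C5-H5 at the transition state, 0.35, is smaller than that of C8-H5, 0.55. For the ring bond the same analysis gives C5-C8 with a Wiberg bond order (IAO basis) of 0.47 at the transition state. The overall position of the saddle point is described by a mean progress of 59% over the three forming and breaking bonds (by Wiberg bond order). On the energy, this level of theory gives a barrier of 77.4 kcal/mol in electronic energy above the minimum at the reactant end of the path, and with it a reaction energy of 47.9 kcal/mol in electronic energy.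

The guesses can now be taken one by one. On the energy, the forecast of 68.0 kcal/mol for the barrier in electronic energy came out 9.4 kcal/mol too low. On the character of the saddle point, the blind forecast that the transition state would be late does not hold: this is a central transition state. On the bond to the receiving carbon, the blind forecast of 1.45 Å for C8-H5 at the transition state came out 0.21 Å too long. On the bond to the carbon that gives up the hydrogen, the forecast of 1.35 Å for C5-H5 came out 0.07 Å too short, which counts as a hit.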